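Bonds to account for in `C[C@H:1]1[C:9](c2ccc(Br)cc2)=[CH:8][CH2:2][S:6]1(=O)=O>>C/[CH:1]=[C:9](\c1ccc(Br)cc1)[CH:8]=[CH2:2].O=[S:6]=O`: C1-S6 and C2-S6, both present on the left, both gone on the right. The step drawn here, read from left to right, is a cheletropic loss of sulfur dioxide from a 3-sulfolene to a diene.

Left side, one molecule: `C[C@H:1]1[C:9](c2ccc(Br)cc2)=[CH:8][CH2:2][S:6]1(=O)=O`, a five-membered ring made of S6, C1, C9, C8 and C2. S6 is the ring's sulfur and carries two oxygens, each drawn with a double bond. C1 carries a methyl group and one hydrogen, is drawn as a stereocentre, and is bonded to S6 and C9 within the ring. C2 is a methylene, bonded to S6 and C8. C9 and C8 share the ring's one carbon-carbon double bond. C9 also bears a phenyl ring with bromine para to the point of attachment, and C8 bears one hydrogen.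

Right side, two molecules. One is the open-chain diene `[CH2:2]=[CH:8]/[C:9](=[CH:1]/C)c1ccc(Br)cc1`, with a four-carbon backbone running C1, C9, C8, C2. The other is `O=[S:6]=O`, which is S6 with its two oxygens, now bonded to no carbon.

No new connection between atoms appears on the product side; among the carbons, what differs is the bond order. C1-C9 rises to a double bond, C8-C2 rises to a double bond, and C9-C8 drops to a single bond. C1 is no longer a stereocentre, and the C1-C9 double bond is drawn with the methyl group and the bromophenyl ring cis. C2 ends as the terminal methylene of the diene.

Electronic energies in the gas phase are used throughout; each reaction energy is taken between the separate, relaxed molecules of the two sides; one set of geometries, optimised at B3LYP-D3(BJ)/def2-SVP, serves both levels. The reaction energy of this step is 10.5 kcal/mol at B3LYP-D3(BJ)/def2-SVP, 18.1 kcal/mol at ωB97M-V/def2-TZVP: a shift of +7.6 kcal/mol. For this class (493 counted steps), the same change of level shifts the reaction energy by +8.8 kcal/mol in the median, by +7.6 kcal/mol to +10.1 kcal/mol in eight of ten; this step, one of those counted, lies at the lower end of that span. For a further step of this class, the reaction energy at ωB97M-V/def2-TZVP is estimated as the one at B3LYP-D3(BJ)/def2-SVP plus 8.8 kcal/mol, with a margin of 1.3 kcal/mol, that span's farthest reach from its median; the margin tells how well the one level can stand in for the other in this class, not how accurate either is. On this step: 10.5 kcal/mol plus 8.8 kcal/mol gives 19.3 kcal/mol, where ωB97M-V/def2-TZVP gives 18.1 kcal/mol, a gap of 1.2 kcal/mol, inside the margin.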